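A first thought goes to the structures as drawn: `c1(C2([N:2](Cc3ccc(F)cc3)CCC[CH2:9][Br:7])CCCC2)nc(-c2ccc(cc2)C)c[nH]1>>[N+:2]1(CCC[CH2:9]1)(Cc1ccc(F)cc1)C1(c2[nH]cc(n2)-c2ccc(C)cc2)CCCC1.[Br-:7]`. The step is a displacement of bromide by an amine of the same chain, which closes a ring. The forecaster reasoned that N2 would attack C9 from the back and expel bromide, closing a five-membered pyrrolidinium ring. It reasoned that two neutral ends would become a cation and an anion. The forecaster expected this charge separation to raise the barrier in the gas phase. Several features should lower the barrier, in the forecaster's view. Bromide should be a good leaving group, and the carbon-bromine bond should be weak. The tether should keep the nitrogen close to C9, so only a few rotors would be frozen. The departing bromide should stay near the developing ammonium centre, and the attraction between the ions should help. The forecaster thought the imidazole N-H could also stabilize the departing bromide. Other features should raise the barrier. The forecaster argued that a fourth bond at N2 would cost energy, given the fully substituted cyclopentyl carbon and the fluorobenzyl group on it. The lone pair of N2 should also be less available. The forecaster concluded with one value for the barrier. It expected a late transition state, with the carbon-bromine bond stretched well beyond its normal length. The forming N2-C9 bond should be fairly advanced, and it should remain longer than a finished bond.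

Now the calculation. The neural network potential OrbMol v2 gave the energies and geometries. Throughout, numbers mean gas-phase free energy (low modes after Grimme, 298 K, 1 atm), counted from the path's first minimum. The computation shows a barrier that comes to 29.8 kcal/mol. The blind guess of 24.0 kcal/mol for the barrier lay 5.8 kcal/mol too low. Next comes a 7.6 kcal/mol reaction energy between the two end minima, with the products together as an ion pair. The path started from one starting conformer.

The geometry of the saddle point is the remaining question. Here GFN2-xTB gave the Wiberg bond orders. The two changing bonds carry a bond order of 0.32 for N2-C9 at the saddle and a bond order of 0.55 for C9-Br7. The bond that forms appears with N2-C9 at 1.53 Å at the product end and N2-C9 at 2.06 Å at the saddle point. The forecast of 2.10 Å for N2-C9 proved 0.04 Å too long. The bond to bromine appears with C9-Br7 at 1.95 Å at the path's reactant end and C9-Br7 at 2.49 Å at the transition state. The guess of 2.60 Å for C9-Br7 lay 0.11 Å too long. The potential approximates ωB97M-V in def2-TZVPD. The uphill reaction energy belongs to the gas phase. A polar solvent stabilises the ammonium and bromide ions, and there such a ring closure runs downhill.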